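The reactant side as drawn is a six-membered ring holding one oxygen, one ring nitrogen with its hydrogen, two neighbouring methylene groups and an alkene whose nitrogen-bearing carbon also carries an amino group outside the ring. The whole change is `N[C:6]1=[CH:7]O[CH2:9][CH2:3][NH:2]1>>N/[C:6]([C@@H:7]1O[CH2:9]1)=[NH+:2]/[CH2-:3]`. In it C9-C7 forms, which closes a three-membered ring with the oxygen, and C9-C3 breaks, which opens the six-membered ring.

Bond by bond, the Wiberg order (IAO basis, at B3LYP-D3(BJ)/def2-SVP) at the reactant end of the path, then at the transition state, then at the product end: C9-C7 0.01, 0.51, 0.96; C9-C3 0.99, 0.37, 0.04; C3-N2 1.01, 1.28, 1.40; C6-C7 1.69, 1.36, 1.04. A synchronicity of 1 would mean that the bonds that form or break (C9-C7 and C9-C3) have all gone through the same share of their change in bond order at the transition state; it is 0.89, and the bonds that only change their order are not counted in it. C9-C7 makes up 71% of the stretching of the two forming and breaking bonds in the transition state's imaginary mode (660i cm-1): the largest share.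

Again reactant end, transition state, product end of the path: the labelled atoms' IAO charges, at B3LYP-D3(BJ)/def2-SVP, in e: C3 -0.15, -0.32, -0.37; C9 -0.05, -0.16, -0.08; C7 -0.04, 0.03, 0.05; C6 0.11, 0.11, 0.02; N2 -0.37, -0.17, -0.10. C3 is the methylene carbon next to the ring nitrogen, and in the product it is drawn as a terminal methylene group with a formal negative charge; the largest shift toward negative charge among the labelled atoms on the way to the transition state is C3's: 0.17 e. N2 is the ring nitrogen itself, bonded to that methylene carbon and to the carbon that carries the amino group, and in the product it is drawn with a formal positive charge and a double bond to the amino-bearing carbon; the largest shift toward positive charge among the labelled atoms on the way to the transition state is N2's: 0.20 e. At C3 two of the changing bonds end, the one to the other methylene carbon and the one to nitrogen: added up over the changing bonds that end at one atom, the Wiberg orders at the reactant end of the path, at the transition state and at the product end come to: C3 (C9-C3 and C3-N2): 2.00, 1.65, 1.44, at the transition state neither lowest nor highest by as much as 0.10. For this step, from the six-membered ring to the open chain with its three-membered oxygen ring, the calculation finds a 91.9 kcal/mol barrier in electronic energy above the minimum at the reactant end of the path at ωB97M-V/def2-TZVP//B3LYP-D3(BJ)/def2-SVP in the gas phase.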